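`C=[C:6]([C:3](C)=O)/[C:4](O)=[CH:2]\N`

I start with the bonds. C3-C2 forms. C3-C6 breaks. That is the whole of the making and breaking, and both changes involve C3.

What is C3? I read it off `C=[C:6]([C:3](C)=O)/[C:4](O)=[CH:2]\N`. C3 is the carbonyl carbon of the acetyl group, and it is attached to C6. C6 also carries a terminal methylene group through a double bond, and it is joined to C4. C4 bears the hydroxyl group and is double-bonded to C2. C2 carries the amino group.

So the acetyl group leaves C6 and arrives at C2. Between these two carbons stands C4. I follow the drawn bonds. C4-C2 drops to a single bond. C4-C6 rises to a double bond. C6 keeps its double bond to the methylene carbon, so it now holds two double bonds in a row. The product is `C=C=C(O)C(N)C(C)=O`, and I commit to that.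

Now the saddle point. The reacting atoms there are C3, C6, C4 and C2, and they form a ring of four atoms. The acetyl carbon has to be in touch with C6 and with C2 while C4 bridges them.

I have two questions. How high is the barrier for such a shift? And how does the number depend on the level that supplies it?

I need a convention for the energies, and here it is: barriers are counted from the minimum at the reactant end of the path; unless something else is named they are given in electronic energy, in the gas phase, at B3LYP-D3(BJ)/def2-SVP. The saddle point and the minima on both sides were optimised at that level, and the remaining levels are single points on those structures.

I begin at the geometry's own level, where the calculation finds a barrier in electronic energy above the minimum at the reactant end of the path at B3LYP-D3(BJ)/def2-SVP in the gas phase that comes to 69.5 kcal/mol. Across the step it comes with a reaction energy of 22.2 kcal/mol in electronic energy between the minima at the two ends of the path at B3LYP-D3(BJ)/def2-SVP in the gas phase.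

Next I take away the dispersion term and keep the basis set. This yields a barrier in electronic energy above the minimum at the reactant end of the path at B3LYP/def2-SVP//B3LYP-D3(BJ)/def2-SVP in the gas phase that comes to 69.7 kcal/mol. As for the shift, going from B3LYP-D3(BJ)/def2-SVP to B3LYP/def2-SVP//B3LYP-D3(BJ)/def2-SVP, in electronic energy in the gas phase, moves the barrier, counted from the minimum at the reactant end of the path, by 0.2 kcal/mol, which counts as about the same. The product side then stands at a reaction energy of 21.7 kcal/mol in electronic energy between the minima at the two ends of the path at B3LYP/def2-SVP//B3LYP-D3(BJ)/def2-SVP in the gas phase.

I move on to the next level by name. Here I get a barrier in electronic energy above the minimum at the reactant end of the path at M06-2X/def2-TZVP//B3LYP-D3(BJ)/def2-SVP in the gas phase that comes to 69.0 kcal/mol. Against the starting level, going from B3LYP-D3(BJ)/def2-SVP to M06-2X/def2-TZVP//B3LYP-D3(BJ)/def2-SVP, in electronic energy in the gas phase, moves the barrier, counted from the minimum at the reactant end of the path, by 0.5 kcal/mol, which counts as about the same. For the step as a whole this level returns a reaction energy of 17.1 kcal/mol in electronic energy between the minima at the two ends of the path at M06-2X/def2-TZVP//B3LYP-D3(BJ)/def2-SVP in the gas phase.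

One level is left. Its answer is a barrier in electronic energy above the minimum at the reactant end of the path at ωB97M-V/def2-TZVP//B3LYP-D3(BJ)/def2-SVP in the gas phase that comes to 67.2 kcal/mol. The two minima are separated by a reaction energy of 15.8 kcal/mol in electronic energy between the minima at the two ends of the path at ωB97M-V/def2-TZVP//B3LYP-D3(BJ)/def2-SVP in the gas phase. And for the shift, going from B3LYP-D3(BJ)/def2-SVP to ωB97M-V/def2-TZVP//B3LYP-D3(BJ)/def2-SVP, in electronic energy in the gas phase, lowers the barrier, counted from the minimum at the reactant end of the path, by 2.3 kcal/mol.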